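`CC(=O)c1ccc([C:8]2=[C:10](Cl)[C:5](=[O:6])[C:1](=[O:3])[O:4]2)cc1>>CC(=O)c1ccc([C:8]([C:10](Cl)=[C:5]=[O:6])=[O:4])cc1.[C-:1]#[O+:3]`

`F[C:8]1=[C:10](Cl)[C:5](=[O:6])[C:1](=[O:3])[O:4]1>>[O+:3]#[C-:1].F[C:8](=[O:4])[C:10](Cl)=[C:5]=[O:6]`

Read from left to right, both reactions drawn here are of one class: each is a loss of carbon monoxide from a furan-2,3-dione to an alpha-oxoketene.

Both reactions share one ring skeleton and one set of bond changes. Each reactant holds a five-membered ring of four carbon atoms and one oxygen atom. Around that ring the atoms run O4, C1, C5, C10, C8 and back to O4; C1 carries the carbonyl oxygen O3, C5 carries the carbonyl oxygen O6, C10 carries chlorine, and a double bond joins C10 and C8. In both the 4-acetylphenyl member and the fluoro member, two bonds break: O4-C1 and C1-C5. Between atoms that start unbonded, the drawing adds no bond. In the same step O4-C8 rises to a double bond, C10-C8 drops to a single bond, C5-C10 rises to a double bond and C1-O3 rises to a triple bond. The one group that differs stands on C8: in the 4-acetylphenyl member C8 bears a phenyl ring with an acetyl group at the ring position opposite C8, and in the fluoro member C8 bears a fluorine atom. C8 keeps its three neighbours, and it is bonded directly to O4, an atom that loses a bond. Carbon monoxide, made of C1 and O3, leaves in both reactions. In the other product O6, C5 and C10 form the ketene unit, chlorine stays on C10, and C8 is a carbonyl carbon with O4. For the 4-acetylphenyl member that product is an aryl ketone; for the fluoro member it is an acid fluoride.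

At 1.0 kcal/mol or less a gap counts as too close to call; the energies at both levels rest on the geometries optimised at B3LYP-D3(BJ)/def2-SVP; the barriers are told in electronic energy, in the gas phase; for either member a barrier is the height above the reactant at its lowest located minimum. The 4-acetylphenyl member comes to a barrier of 34.4 kcal/mol at M06-2X/def2-TZVP, the fluoro member to one of 17.4 kcal/mol, a gap of 17.0 kcal/mol with the fluoro member as the lower. For the 4-acetylphenyl member the barrier at ωB97M-V/def2-TZVP is 32.6 kcal/mol, for the fluoro member it is 16.4 kcal/mol; the fluoro member's is the lower by 16.2 kcal/mol. From M06-2X/def2-TZVP to ωB97M-V/def2-TZVP the 4-acetylphenyl member's barrier moves by -1.8 kcal/mol and the fluoro member's by -1.0 kcal/mol; the gap, the fluoro member's barrier less the 4-acetylphenyl member's, goes from -17.0 kcal/mol to -16.2 kcal/mol: a move of 0.8 kcal/mol. For the 345 pairs counted in this class, which 238 reactions make up, a barrier's move has a median size of 1.2 kcal/mol, a gap's move one of 0.2 kcal/mol, and eight of ten gaps move by no more than 0.6 kcal/mol; among the 196 pairs with a called gap at M06-2X/def2-TZVP the order is the same at ωB97M-V/def2-TZVP for 186, the other way round for none and too close to call for 10; this pair is among those counted. When a further pair of the class is taken up, the gap at M06-2X/def2-TZVP stands for the gap at ωB97M-V/def2-TZVP, give or take 0.6 kcal/mol in eight cases of ten; a single barrier is another matter: its median move, 1.2 kcal/mol, is at least twice the gap's, 0.2 kcal/mol; these numbers are on the change of level alone, not on how true either level is. Worked on this pair: a move of 0.8 kcal/mol, beyond the 0.6 kcal/mol that eight of ten keep; the pair's order holds: the fluoro member has the lower barrier at M06-2X/def2-TZVP and at ωB97M-V/def2-TZVP.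

How often such an estimate holds was counted on some computed cases of the class; for further cases it may hold less often.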